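`[BH3-:5][NH3+:7].C[C@H](c1ccc(F)cc1)[CH:2]=[O:1]`

Start with the reacting atoms and what sits on or next to them. C2 is an aldehyde carbon, joined to O1 by a double bond, and the carbon next to it is a stereocentre bearing a methyl group and a para-fluorophenyl group. B5 and N7 are the two non-hydrogen atoms of the other molecule, bonded to each other, with three hydrogens on each: H5 is one of those on B5, and H7 is one of those on N7. The reaction as drawn: `[BH3-:5][NH3+:7].C[C@H](c1ccc(F)cc1)[CH:2]=[O:1]>>[BH2:5][NH2:7].C[C@H](c1ccc(F)cc1)[CH2:2][OH:1]`. As drawn, from left to right, this step is a transfer of two hydrogens from an amine borane to a carbonyl group.

Left side: the amine borane `[BH3-:5][NH3+:7]` has a formal negative charge on B5 and a formal positive charge on N7, and the aldehyde `C[C@@H]([CH:2]=[O:1])c1ccc(F)cc1` has no formal charges. Right side: the boron-nitrogen product `[BH2:5][NH2:7]` is drawn without formal charges, with two hydrogens on B5 and two on N7, and the other product is the primary alcohol `C[C@@H]([CH2:2][OH:1])c1ccc(F)cc1`. Two bonds are new on the right: H5-C2 and H7-O1. Two are gone: B5-H5 and H7-N7. The hydrogen from boron ends up on carbon, and the hydrogen from nitrogen ends up on oxygen. C2-O1 drops to a single bond, and O1 is now the oxygen of a hydroxyl group.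

Throughout this class two molecules become two others; the two reaction energies told here are taken between the separate, relaxed molecules of the two sides, as the product side's energy less the reactant side's; the level is B3LYP-D3(BJ)/def2-SVP in the gas phase, for geometries and harmonic frequencies too. This step's reaction energy: -22.4 kcal/mol in electronic energy, -20.7 kcal/mol with zero-point energy; the correction is +1.7 kcal/mol. Zero-point energy is what vibrations hold even at absolute zero: the correction is the product side's zero-point energy less the reactant side's. Leaving the class aside and counting all 2,071 computed steps in which two molecules become two others, none larger than 23 non-hydrogen atoms, the corrections centre on a median of +1.2 kcal/mol, with four in five between -0.2 kcal/mol and +1.8 kcal/mol; where no class is known, add 1.2 kcal/mol to the electronic reaction energy and keep a margin of 1.4 kcal/mol. A step run backwards has the opposite correction, though, so that estimate holds only for steps like those counted. +1.7 kcal/mol is the median correction of 296 counted steps of this one class; four in five of them lie from +1.1 kcal/mol to +2.2 kcal/mol; this step lies inside that range. With the class known, add 1.7 kcal/mol to a further step's electronic reaction energy to get the one with zero-point energy, with a margin of 0.6 kcal/mol, as far as that range reaches from the median; it is the correction's spread that the margin measures: how accurate the reaction energy is at this level is another matter. Here the rule by the count of molecules yields -21.2 kcal/mol and the calculation -20.7 kcal/mol: a gap of 0.5 kcal/mol, inside that rule's margin of 1.4 kcal/mol. The class's rule on this step: -22.4 kcal/mol plus 1.7 kcal/mol gives -20.7 kcal/mol, which is the computed value to the tenth; of the two the class's rule lands nearer.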